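`N#CC[C:8](=[O:10])[CH:5]=[C:2]=[O:7].C[CH:9]=[O:3]`

The two reactions differ in one group, the substituent on C8: cyanomethyl in one member, phenoxy in the other. In the cyanomethyl member a methylene carbon bearing the cyano group is attached to C8, and in the phenoxy member an oxygen bearing a phenyl ring occupies that position. The cyanomethyl member runs as `N#CC[C:8](=[O:10])[CH:5]=[C:2]=[O:7].C[CH:9]=[O:3]>>C[C@H:9]1[O:10][C:8](CC#N)=[CH:5][C:2](=[O:7])[O:3]1`, and the phenoxy member runs as `c1ccc(O[C:8]([CH:5]=[C:2]=[O:7])=[O:10])cc1.C[CH:9]=[O:3]>>C[C@@H:9]1[O:10][C:8](Oc2ccccc2)=[CH:5][C:2](=[O:7])[O:3]1`. In each reactant, C8 carries O10 as a carbonyl oxygen, and C2 carries O7. The aldehyde `C[CH:9]=[O:3]` is the partner in both reactions. Two bonds form, O10-C9 and C2-O3. C8-C5 rises to a double bond, while O10-C8, C5-C2 and C9-O3 each drop to a single bond. The product as drawn holds a six-membered ring. The varied group therefore sits directly on an atom whose bonds change, and it keeps its own bond to C8 in the same step.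

What does this exchange do to the barrier? How far has each new bond come at the transition state of each member? The level is ωB97M-V/def2-TZVP//B3LYP-D3(BJ)/def2-SVP in the gas phase and the energies are given in electronic energy, unless something else is named; a barrier is counted from the separated molecules. For this exchange of group, from the phenoxy member to the cyanomethyl member the barrier in electronic energy above the separated molecules at ωB97M-V/def2-TZVP//B3LYP-D3(BJ)/def2-SVP in the gas phase goes down by 1.2 kcal/mol, from 3.3 kcal/mol to 2.1 kcal/mol.

Now the transition states. Bond orders are Wiberg bond orders in the IAO basis, at B3LYP-D3(BJ)/def2-SVP. Along the reaction path, the transition state is early in both members. O10 is attached to C8, the atom that carries the varied group. How far has O10-C9 come? The share of its change in bond order that O10-C9 has made at the transition state of the phenoxy member, 18%, is larger than that at the transition state of the cyanomethyl member, 11%. C2-O3 closes the ring at the other end of the chain. How far has this bond come? The share of its change in bond order that C2-O3 has made at the transition state of the phenoxy member, 36%, is larger than that at the transition state of the cyanomethyl member, 24%. Bond by bond, C2-O3 is further along than O10-C9 at the transition state of the phenoxy member. Over the pair of new bonds, the mean share of their change in bond order that the two forming bonds have made at the transition state of the cyanomethyl member, 17%, is smaller than that at the transition state of the phenoxy member, 27%.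

How evenly do the two bonds change? The transition states show a synchronicity of 0.67 at the transition state of the phenoxy member and a synchronicity of 0.62 at the transition state of the cyanomethyl member.

Where does the step end? The reaction energy in electronic energy between the separate, relaxed molecules of the two sides at ωB97M-V/def2-TZVP//B3LYP-D3(BJ)/def2-SVP in the gas phase for the phenoxy member, -21.1 kcal/mol, is higher than that for the cyanomethyl member, -31.0 kcal/mol. Beside these energies stands a second pair of barriers, and the barrier in electronic energy above the separated molecules at B3LYP-D3(BJ)/def2-SVP in the gas phase for the cyanomethyl member, -3.3 kcal/mol, is lower than that for the phenoxy member, -1.4 kcal/mol.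

How does the mean progress of the two forming bonds at the transition state go with the barrier in this pair?

In this pair the lower barrier in electronic energy above the separated molecules at ωB97M-V/def2-TZVP//B3LYP-D3(BJ)/def2-SVP in the gas phase goes with the smaller mean share of their change in bond order that the two forming bonds have made at the transition state.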